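`COC(=O)[N-:8][N+:9](C)=[CH2:2].N#CC[CH:6]=[CH2:1]>>COC(=O)[N:8]1[N:9](C)[CH2:2][CH2:1][C@H:6]1CC#N`

`COC(=O)[N-:8][N+:9](C)=[CH2:2].C[CH:6]=[CH2:1]>>COC(=O)[N:8]1[N:9](C)[CH2:2][CH2:1][C@H:6]1C`

The pair shown is made of two reactions of a single class: from left to right as drawn, a 1,3-dipolar cycloaddition of an azomethine imine to an alkene each time.

A cyanomethyl group in the cyanomethyl member, a methyl group in the methyl member: that is the single change between the two structures. The left-hand side of each reaction holds two separate molecules. One is the azomethine imine, the same in both members: a chain of C2, N9 and N8, with a double bond between C2 and N9, a positive formal charge on N9, and a negative formal charge on N8, which carries the methoxycarbonyl group. The other is the alkene, with its double bond between the end carbon C1 and C6. The right-hand side of each reaction holds one neutral molecule, a five-membered ring of N8, N9, C2, C1 and C6. C2-C1 is a new bond, and N8-C6 is a new bond. C2-N9 drops to a single bond, C1-C6 drops to a single bond, and the formal charges on N9 and N8 are gone. On the left-hand side the changed group sits on the alkene carbon C6; on the right-hand side it sits on the ring carbon C6, which holds the new bond to N8. In the methyl member one carbon stands on C6. In the cyanomethyl member a methylene carbon stands on C6, and the cyano group sits on that methylene, one atom away from C6.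

Right-hand side less left-hand side, taken between the separate, relaxed molecules of the two sides: that is either member's reaction energy; structures are not part of the comparison: reactants and products are those optimised at B3LYP-D3(BJ)/def2-SVP for both levels; reaction energies are ranked with their signs, the more negative being the lower, and not ranked at 1.0 kcal/mol or less apart; only the level changes; the reaction energies stay electronic and in the gas phase.

The cyanomethyl member has a reaction energy of -52.4 kcal/mol at M06-2X/def2-TZVP, the methyl member one of -50.1 kcal/mol; the cyanomethyl member's reaction energy is the lower of the two, by 2.3 kcal/mol.

The cyanomethyl member's reaction energy at ωB97M-V/def2-TZVP amounts to -55.4 kcal/mol, the methyl member's to -52.6 kcal/mol: the cyanomethyl member is lower in reaction energy by 2.8 kcal/mol.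

On paper, the methyl member's reaction forwards and the cyanomethyl member's backwards add up to an exchange, whose energy is the methyl member's reaction energy less the cyanomethyl member's.

The step from M06-2X/def2-TZVP to ωB97M-V/def2-TZVP changes the reaction energy of the cyanomethyl member by -3.0 kcal/mol and that of the methyl member by -2.5 kcal/mol; that takes the difference from +2.3 kcal/mol to +2.8 kcal/mol: a change of 0.5 kcal/mol.

For this class the count runs over 113 pairs, which draw on 146 reactions: one reaction energy shifts by 2.8 kcal/mol and a pair's difference by 0.2 kcal/mol (median sizes); in eight pairs out of ten the difference changes by 0.5 kcal/mol at most; ranking is possible at M06-2X/def2-TZVP for 82 pairs: at ωB97M-V/def2-TZVP the ranking comes out the same in 76, opposite in none, too close to call in 6; this pair was itself counted.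

If a further pair from the class is to be judged, carry the difference at M06-2X/def2-TZVP over unchanged; eight times out of ten the difference at ωB97M-V/def2-TZVP lies within 0.5 kcal/mol of that; of the 82 ranked pairs the ranking survives in 76; for a single reaction energy the median shift is 2.8 kcal/mol, two times the difference's 0.2 kcal/mol or more; agreement between the two settings is counted; the accuracy of either level is a separate matter.

This pair: a change of 0.5 kcal/mol in the difference, within the 0.5 kcal/mol that covers eight pairs in ten; the cyanomethyl member stays the lower member, at M06-2X/def2-TZVP and at ωB97M-V/def2-TZVP.

How often such an estimate holds was counted on some computed cases of the class; for further cases it may hold less often.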